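The step as drawn is `O=[C:1]1[CH2:8][C@H:7](c2ccc(C(F)(F)F)cc2)[O:6]1>>O=[C:1]=[O:6].FC(F)(F)c1ccc([CH:7]=[CH2:8])cc1`. On the left, C7 carries an aryl ring and one hydrogen, and that ring bears a trifluoromethyl group para to C7. Next to C7 stands C8, a methylene carbon. Next to C8 stands C1, a carbonyl carbon with its exocyclic oxygen, and O6 links C1 back to C7.

The step drawn here, read from left to right, is a loss of carbon dioxide from a beta-lactone ([2+2] cycloreversion to an alkene).

What is the molecule on the left? The single reactant `O=[C:1]1[CH2:8][C@H:7](c2ccc(C(F)(F)F)cc2)[O:6]1` has a four-membered ring of three carbons and one oxygen, fused to nothing, with the aryl ring as its one substituent. C7 is its one stereocentre, drawn with a defined configuration.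

What stands on the right? There are two separate molecules. One is carbon dioxide, `O=[C:1]=[O:6]`, whose central carbon is C1 and which holds O6 as one of its two oxygens. The other is the styrene `[CH2:8]=[CH:7]c1ccc(C(F)(F)F)cc1`, whose vinyl group is made of C7 and C8, with C8 as the terminal methylene end. C7 is a stereocentre on the left and an alkene carbon on the right.

Which bonds are gone? C8-C1 breaks and C7-O6 breaks, two bonds on opposite edges of the ring.

Which bonds are new? The other two ring edges stay as links and change in kind: C8-C7 rises to a double bond, and O6-C1 rises to a double bond.

The class is one in which one molecule becomes two; energies, geometries and harmonic frequencies alike come from B3LYP-D3(BJ)/def2-SVP, gas phase; both reaction energies are differences between the separate, relaxed molecules of the two sides, product side less reactant side; free energies are for ideal gases at 298.15 K, each species at 1 atm.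

This step has an electronic reaction energy of -11.9 kcal/mol; in free energy it stands at -25.0 kcal/mol: a correction of -13.1 kcal/mol.

-11.3 kcal/mol is the entropy term by itself: splitting one molecule into two trades vibration for translation and rotation; the remaining -1.8 kcal/mol of the correction comes from zero-point energy and thermal enthalpy.

Over 8,144 computed steps of every class in which one molecule becomes two (up to 24 non-hydrogen atoms), the median of the corrections is -15.1 kcal/mol and four in five fall between -17.1 kcal/mol and -13.3 kcal/mol; without a class to go by, the estimate is the electronic reaction energy less 15.1 kcal/mol, give or take 2.0 kcal/mol. That margin comes from the steps counted, most of which lose a small molecule, and does not hold for every class: many steps that split a molecule take off about 18 kcal/mol.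

In this class by itself 172 steps are counted: a median correction of -13.4 kcal/mol, with four in five from -14.3 kcal/mol to -13.1 kcal/mol; this step lies at the upper end of that range.

The reaction energy in free energy of a further step of this class is estimated by its electronic reaction energy less 13.4 kcal/mol, the margin being 0.9 kcal/mol (how far that range reaches from its median); the two margins come from how far the corrections scatter; the error of the level itself is in neither.

For this step the count of molecules alone leads to -27.0 kcal/mol, the calculation to -25.0 kcal/mol: a gap of 2.0 kcal/mol, inside the count's margin of 2.0 kcal/mol.

Worked with the class's median, -11.9 kcal/mol less 13.4 kcal/mol comes to -25.3 kcal/mol, 0.3 kcal/mol from the computed -25.0 kcal/mol, inside the class's margin of 0.9 kcal/mol; on this step the class's rule is the closer of the two.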